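`COC(=O)CC[CH2:1][c:9]1[n:3][o:4][c:7](=O)[o:8]1>>COC(=O)CC[CH2:1][N:3]=[C:9]=[O:8].O=[C:7]=[O:4]`

`CC(=O)C[CH2:1][c:9]1[n:3][o:4][c:7](=O)[o:8]1>>CC(=O)C[CH2:1][N:3]=[C:9]=[O:8].O=[C:7]=[O:4]`

As drawn, from left to right, either reaction is a loss of carbon dioxide from a dioxazolone to an isocyanate (the Lossen type).

Both reactions share one reacting core, and both start from a five-membered dioxazolone ring that carries a side chain. Going round the ring from C9, the atoms are N3, O4, C7 and O8, with O8 closing back onto C9. C7 also bears a carbonyl oxygen outside the ring, and C9 bears the chain through its methylene carbon C1. In the (methoxycarbonyl)methyl member and in the acetyl member alike, the same four drawn bonds change: C1-N3 forms, and C1-C9, N3-O4 and C7-O8 break. C1 ends up on N3 in place of C9. The chain is where the two differ. In each member C1 is joined to one other methylene carbon, and that carbon bears the changed group: a (methoxycarbonyl)methyl group in the (methoxycarbonyl)methyl member, an acetyl group in the acetyl member. The changed group sits on the carbon next to C1, and no atom of the group gains or loses a bond. The products of each reaction are carbon dioxide, made up of C7, O4 and the carbonyl oxygen on C7, and an isocyanate in which N3 carries the chain and C9 is bound to N3 and O8.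

A gap is called only where it is larger than 1.0 kcal/mol; each structure is the one optimised at B3LYP-D3(BJ)/def2-SVP, whatever the level of its energy; electronic energy and the gas phase hold for every barrier here; the two barriers have one kind of zero: the reactant at its lowest located minimum.

The barriers at B3LYP/def2-SVP are 40.7 kcal/mol for the (methoxycarbonyl)methyl member and 39.3 kcal/mol for the acetyl member: the two lie 1.4 kcal/mol apart, and the acetyl member has the lower barrier.

At B3LYP-D3(BJ)/def2-SVP one finds a barrier of 40.2 kcal/mol for the (methoxycarbonyl)methyl member and of 39.7 kcal/mol for the acetyl member: the two lie 0.5 kcal/mol apart, too close to call.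

From B3LYP/def2-SVP to B3LYP-D3(BJ)/def2-SVP the (methoxycarbonyl)methyl member's barrier moves by -0.5 kcal/mol and the acetyl member's by +0.4 kcal/mol; taken as the acetyl member's barrier less the (methoxycarbonyl)methyl member's, the gap is -1.4 kcal/mol at B3LYP/def2-SVP and -0.5 kcal/mol at B3LYP-D3(BJ)/def2-SVP, a move of 0.9 kcal/mol.

Over 269 counted pairs, made of 190 reactions of this class, a single barrier moves by a median of 0.3 kcal/mol, the gap of a pair by a median of 0.1 kcal/mol, signs left aside; eight of ten gaps keep within 0.2 kcal/mol; among the 61 pairs with a called gap at B3LYP/def2-SVP the order is the same at B3LYP-D3(BJ)/def2-SVP for 48, the other way round for none and too close to call for 13; the count holds this pair too.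

When a further pair of the class is taken up, the gap at B3LYP-D3(BJ)/def2-SVP is estimated as the gap at B3LYP/def2-SVP, plus or minus 0.2 kcal/mol in eight cases of ten; a single barrier is another matter: its median move, 0.3 kcal/mol, is at least twice the gap's, 0.1 kcal/mol; these numbers leave aside how near either level comes to the truth.

With 0.9 kcal/mol, the move of this pair's gap lies beyond the 0.2 kcal/mol that eight of ten keep; the pair's order, called at B3LYP/def2-SVP, comes too close to call at B3LYP-D3(BJ)/def2-SVP.

How often such an estimate holds was counted on some computed cases of the class; for further cases it may hold less often.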